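For the step `CC[N+:3](=[CH2:8])[O-:4].N#CC[N:9]=[CH2:2]>>CC[N:3]1[CH2:8][N:9](CC#N)[CH2:2][O:4]1`, how far along its path does the saddle point lie, and where does that place it among the steps of its class?

The bonds to be made are C8-N9 and O4-C2, and two drawn double bonds have to give way: C8-N3 drops to a single bond, and N9-C2 drops to a single bond. As drawn, from left to right, this step is a 1,3-dipolar cycloaddition of a nitrone to an imine.

The nitrone `CC[N+:3](=[CH2:8])[O-:4]` carries three reacting atoms in a row: C8, N3 and O4. C8 is a methylene end, doubly bonded to N3 and bearing only hydrogens. N3 carries the formal positive charge and an ethyl group. O4 is bonded to N3 alone and carries the formal negative charge. The imine `N#CC[N:9]=[CH2:2]` brings two reacting atoms, C2 and N9. C2 is a methylene end as well, doubly bonded to N9 and bearing only hydrogens. N9 bears a cyanomethyl group, and one methylene carbon separates the cyano group from N9.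

The new bonds therefore pair the methylene end of the nitrone with the nitrogen of the imine, C8 to N9, and the oxygen of the nitrone with the methylene end of the imine, O4 to C2. The product `CC[N:3]1[CH2:8][N:9](CC#N)[CH2:2][O:4]1` is neutral as drawn. Its saturated ring has five members, read round as N3, C8, N9, C2 and O4. N3-O4 is drawn as a single bond on both sides of the arrow. The ethyl group stays on N3 and the cyanomethyl group stays on N9. In the ring, C8 stands between the two nitrogens N3 and N9, and C2 stands between N9 and O4. Both of these ring carbons are methylene groups, bearing hydrogens and nothing else. At the saddle point the reacting atoms form a ring of five atoms, and the arrangement is endo.

At B3LYP-D3(BJ)/def2-SVP in the gas phase: electronic energies, counted from the complex of the two partners; a bond's progress is the share made of its change in Wiberg bond order between the path's two ends. 13.2 kcal/mol up to the saddle point, -12.6 kcal/mol from end to end of the path. The saddle point has C8-N9 at 1.97 Å (bond order 0.45) and O4-C2 at 1.99 Å (bond order 0.42). On the mean the two forming bonds have come 43% of their way at the saddle point; the 39 steps of its class computed alike show a median of 44%, eight of ten between 39% and 47%: this step lies inside that span. Of these steps the half with a reaction energy of -12.6 kcal/mol or under has its saddle points at a median of 43%, the other half at 46%: in this class the bonds have come less far at the saddle points of the more downhill steps; this step is of the more downhill half. Three classes, computed alike and ordered by their median reaction energies, each with that median and, behind it, the median of how far the bonds have come at its saddle points: 258 steps of the kind a 1,3-dipolar cycloaddition of an azomethine ylide to an alkene: -43.0 kcal/mol, 27%; this step's own class, 39 steps: -12.6 kcal/mol, 44%; 40 steps of the kind an uncatalysed transfer of two hydrogens from an alcohol to a carbonyl group: +5.8 kcal/mol, 51%. In this step's class the bonds have come within 5 points of the class's median in eight of ten or more of the steps: so much to allow for on a next step of the class; less far the more downhill that next step is.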